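In `C=[C:9]=[CH:4][CH:2](O)[CH2:7][CH3:3]>>[CH2:3]=[CH2:7].C=[CH:9]/[CH:4]=[CH:2]/O` one bond has to be made and two have to be broken: C9-H3 forms, C3-H3 breaks and C7-C2 breaks. The reactant carries a hydroxyl group on C2. C2 is joined to C4 on one side and to C7 on the other. C4 stands at one end of two adjacent double bonds, with C9 at their centre and a methylene group beyond C9. C7 carries the methyl carbon C3, and H3 is one of the hydrogens of that methyl group.

Three further bonds change as drawn. C7-C3 rises to a double bond, which gives `[CH2:3]=[CH2:7]`. C2-C4 rises to a double bond and C9-C4 drops to a single bond, which leaves `C=[CH:9]/[CH:4]=[CH:2]/O` with the former H3 on C9 and the hydroxyl group on C2. The hydrogen thus travels from a methyl carbon to the central carbon of the two double bonds.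

Follow the atoms in sequence and a closed loop appears: C3 is bonded to C7, C7 to C2, C2 to C4, C4 to C9, and H3 spans the gap between C9 and C3. The transition state in the calculation has this shape: the reacting atoms form a ring of six atoms.

Three things are open. Where along the path does the transition state lie? How high is it? And do C9-H3 and C7-C2 change together, or one after the other?

The account keeps to the stretch of the path in which the bonds change. Energies and bond orders enter from here on. The level is B3LYP-D3(BJ)/def2-SVP in the gas phase and the energies are given in electronic energy, unless something else is named; a barrier is counted from the minimum at the reactant end of the path. The bond orders are of Wiberg's kind, in the IAO basis and the charges are IAO charges.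

Look at H3, set between C3 and C9, and at the gap between C7 and C2. 24% into the stretch of the path in which the bonds change, the electronic energy at B3LYP-D3(BJ)/def2-SVP in the gas phase stands at 37.7 kcal/mol above the minimum at the reactant end of the path; C9-H3 is 1.67 Å long (bond order 0.14), C3-H3 is 1.13 Å long (0.81), C7-C2 is 1.88 Å long (0.78).

The next place to look is the saddle point itself, the top of the energy profile along this path. The transition state lies at 40% of the stretch of the path in which the bonds change. In the calculation the saddle point carries a barrier in electronic energy above the minimum at the reactant end of the path at B3LYP-D3(BJ)/def2-SVP in the gas phase that comes to 50.7 kcal/mol. Beside it the calculation also has a barrier in electronic energy above the minimum at the reactant end of the path at ωB97M-V/def2-TZVP//B3LYP-D3(BJ)/def2-SVP in the gas phase that comes to 58.6 kcal/mol.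

How far have the bond changes come at that structure? Judged by how far the bond changes have come, the transition state is central. Of the two bonds that meet at H3, at the transition state, C3-H3 and C9-H3 are about equally far along.

That leaves the comparison across the ring, between the new bond at H3 and the carbon-carbon bond that breaks. On the question of sequence, along the path C9-H3 and C7-C2 change together. As to the number of stages, along the path the bonds change in one stage.

One more point remains to look at, beyond the saddle point, with the same three lengths and H3 now to be read against C9. 74% into the stretch of the path in which the bonds change, the electronic energy at B3LYP-D3(BJ)/def2-SVP in the gas phase stands at 34.9 kcal/mol above the minimum at the reactant end of the path; C9-H3 is 1.10 Å long (bond order 0.85), C3-H3 is 1.82 Å long (0.08), C7-C2 is 2.37 Å long (0.11). At 74% of that stretch the path is not yet at its end: the energy there lies 28.0 kcal/mol above the minimum at the product end of the path. The calculation finds a 6.9 kcal/mol reaction energy in electronic energy between the minima at the two ends of the path at B3LYP-D3(BJ)/def2-SVP in the gas phase.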